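A: The forecaster could see the drawn structures, the bonds that change and what was asked of it. It could see no number of the calculation. The step as drawn is `c1c(/C(=N/OC)C(N[C@H]2CN3N(C2=O)C(=C([C@](OC)([NH+:10]2CCCC2)[O-:3])CC3)C(OCC(F)(F)F)=O)=O)nc(N)s1.[nH:6]1cccc[c:9]1=[O:1]>>C1N2C[C@H](NC(/C(c3nc(N)sc3)=N\OC)=O)C(=O)N2C(C(OCC(F)(F)F)=O)=C(C1)[C@@]([N:10]1CCCC1)(OC)[OH:3].c1cc[n:6][c:9](c1)[OH:1]`

B: What can be read off that drawing?

A: In the substrate one carbon carries a methoxy oxygen, O3 and N10. O3 is drawn with a minus sign and bears no hydrogen. N10 is drawn with a plus sign, bears H10 and lies in a five-membered ring. In the pyridone N6 bears H6, and C9 bears O1. In the products O3 bears the former H6 and O1 bears the former H10. Two bonds form, O3-H6 and H10-O1, and two break, N10-H10 and N6-H6. As drawn, the step is a proton relay by way of 2-pyridone that turns a zwitterionic tetrahedral adduct into the neutral form.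

B: What did the forecaster make of the barrier?

A: The forecaster reasoned that the substrate should be poorly stabilised in the gas phase, so that discharging it should run strongly downhill. It reasoned that the heavy atoms should have to move little. It expected both points to keep the barrier down.

B: And the two bonds around H10?

A: The forecaster thought the alkoxide on O3 the strongest base present. It reasoned that H6 should largely have moved to O3 at the saddle point, which should make O1 strongly basic. It expected the saddle point to describe mainly the transfer of H10. It also expected a downhill step to keep H10 nearer N10, with N10-H10 moderately stretched and H10-O1 longer but well formed.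

B: Now the calculation.

A: Both energies and geometries were computed with a neural network potential, OrbMol v2. Gas-phase free energy (low modes after Grimme, 298 K, 1 atm) is meant, measured from the reactant-side minimum; in that minimum the molecules lie together as one complex.

B: How high is the barrier?

A: The computation finds a 1.6 kcal/mol barrier. The blind guess of 3.0 kcal/mol for the barrier turned out 1.4 kcal/mol too high. The barrier counts from one arrangement and conformer of the partners, and a lower one is not ruled out.

B: What happens around H6?

A: The pyridone side has an N6-H6 separation of 1.05 Å at the reactant end of the path and an N6-H6 distance of 1.33 Å at the saddle point. On the side of O3 the calculation shows O3-H6 measuring 1.16 Å at the saddle point and an O3-H6 distance of 0.99 Å at the product end.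

B: How do the bonds compare at the saddle point?

A: Wiberg bond orders were taken from GFN2-xTB. Around H6 the optimised structure has O3-H6 with a bond order of 0.48 at the saddle point and N6-H6 with a bond order of 0.38. Around H10 it has N10-H10 with a bond order of 0.70 and H10-O1 with a bond order of 0.18. The guess that the saddle point would describe mainly the transfer of H10 did not hold: H6 is in mid-transfer there, while H10 is still mostly bound to N10. In the pyridone ring the same structure has O1-C9 with a bond order of 1.39.

B: Give me the bond that H10 leaves.

A: The computed values are an N10-H10 distance of 1.04 Å at the reactant end of the path and an N10-H10 distance of 1.09 Å in the transition structure. The guess of 1.20 Å for N10-H10 turned out 0.11 Å too long. N6-H6 at the saddle, 1.33 Å, is longer than N10-H10, 1.09 Å.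

B: And the bond that H10 makes?

A: The computed structures have H10-O1 at 1.00 Å at the path's product end and an H10-O1 distance of 1.51 Å at the saddle point. The forecast of 1.35 Å for H10-O1 was 0.16 Å too short. The potential was fitted to ωB97M-V/def2-TZVPD. A fit to DFT on related steps lowered the energy of the saddle point by three tenths of a kcal/mol.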